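In `C[C:2]#[N+:9][CH2-:8].C[N:6]=[CH2:4]>>C[C:2]1=[N:9][CH2:8][N:6](C)[CH2:4]1` the bonds to be made are C2-C4 and C8-N6, and C4-N6 drops to a single bond. The step drawn here, read from left to right, is a 1,3-dipolar cycloaddition of a nitrile ylide to an imine. The nitrile ylide `[CH2-:8][N+:9]#[C:2]C` is a chain of three atoms, C2, N9 and C8. C2 carries a methyl group and is triple-bonded to N9, which bears the formal positive charge; C8 is a methylene end with the formal negative charge. The imine `[CH2:4]=[N:6]C` has a methylene end at C4, double-bonded to N6, and N6 carries a methyl group. The product `C[C:2]1=[N:9][CH2:8][N:6](C)[CH2:4]1` is a five-membered ring in which C2 bears a double bond to nitrogen, drawn from the triple bond of the ylide. Both formal charges are gone, and N6 now bears three carbons: C4, C8 and its methyl group. The geometries come from B3LYP-D3(BJ)/def2-SVP; the barriers, electronic energies in the gas phase, count from the separated molecules. At B3LYP-D3(BJ)/def2-SVP this step's barrier is 2.8 kcal/mol, at ωB97M-V/def2-TZVP 5.3 kcal/mol: a move by +2.5 kcal/mol. In its class the 31 steps computed alike have a median move of +2.3 kcal/mol; eight of ten of those steps lie between +1.9 kcal/mol and +3.1 kcal/mol: this step lies inside that span. For a next step of this class computed alike, add the class's median to its barrier at B3LYP-D3(BJ)/def2-SVP and allow 0.8 kcal/mol either way for the barrier at ωB97M-V/def2-TZVP: it held in eight of ten or more of these steps. Two distances for this step: 2.5 kcal/mol between its barriers at B3LYP-D3(BJ)/def2-SVP and at ωB97M-V/def2-TZVP as they stand, 0.2 kcal/mol once the median is added (5.1 kcal/mol): the latter is within the allowance. This step is itself among the 31 steps counted.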